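Here is the step, `C1N(C(=O)C)c2c(ccc(c2)-[c:3]2nc3cc(c(cc3[c:8](O)[cH:4]2)-c2ocnc2)OC)OC1.[CH3:1]>>c1(cnco1)-c1c(OC)cc2c(c1)[C:8]([C@@H:4]([C:3](=N2)c1cc2c(OCCN2C(C)=O)cc1)[CH3:1])O`: how high is its barrier, and how long is the forming bond at the saddle point?

The forecaster thought that the addition would disturb only the ring holding the nitrogen and that the fused benzene ring would stay intact. It reasoned that the radical on C8 should be benzylic and should gain help from the lone pair on the hydroxyl oxygen. The forecaster judged C4 to be an electron-rich and enol-like position that should suit a nearly neutral radical. It thought that C4 should carry a large coefficient in the highest occupied orbital. These features should give an electronic barrier below that of addition to plain benzene.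

The forecaster argued that free energy would add a further cost on top of that electronic barrier. Two separate species should combine into one and lose translational and rotational entropy, and the new vibrations should add zero-point energy. The step was expected to be clearly exothermic, so the forecaster reasoned that the transition state would be early with a long forming bond. The forecaster inferred that the easier addition should give C4-C1 a slightly greater length than ordinary methyl additions to aromatic rings would have.

Now let us read the drawing itself. What happens here is an addition of a small carbon radical to a ring carbon of a six-membered aromatic ring. In the substrate, C3 carries the aryl group and C4 carries a hydrogen. In the product, C4 carries a hydrogen and the methyl group, C3 is double-bonded to the ring nitrogen, and C8 carries the hydroxyl group and the unpaired electron. One bond forms as drawn, C4-C1.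

Let us take your two questions in turn, with the height of the barrier coming first. One note before the energies: the measure is gas-phase free energy (1 atm, 298 K, low modes treated after Grimme), from the isolated molecules. The neural network potential OrbMol v2 provided both energies and geometries.

For the methyl radical meeting the substrate, the calculation shows a barrier of 17.2 kcal/mol. The blind forecast of 15.0 kcal/mol for the barrier came out 2.2 kcal/mol too low. Next comes a reaction energy of -6.6 kcal/mol between the separated, relaxed molecules of the two sides. The barrier is that of a single initial conformer.

Your second question needs the geometry, and the two ring bonds at C4 give it some context. The computed structures have C4-C8 measuring 1.37 Å at the path's start and C3-C4 measuring 1.41 Å at the reactant end. The other side of the step shows a C4-C8 separation of 1.49 Å at the product end of the path, C3-C4 measuring 1.51 Å at the path's end and C4-C1 measuring 1.55 Å at the path's product end. The saddle point between them has C4-C8 of length 1.39 Å in the transition state and C3-C4 measuring 1.43 Å in the transition structure. The forming bond appears there with C4-C1 measuring 2.23 Å at the saddle. The forecast of 2.30 Å for C4-C1 ended up 0.07 Å too long. The potential aims to copy ωB97M-V/def2-TZVPD. To match DFT on similar steps, the energy of the separated reactants was raised by four tenths of a kcal/mol.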